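Notes on one pair. `[CH3:4][OH:6].Cc1cccc(/[CH:2]=[N:8]/C)c1>>[CH2:4]=[O:6].Cc1cccc([CH2:2][NH:8]C)c1` is the methyl member; `[CH3:4][OH:6].C/[N:8]=[CH:2]/c1cccc(OC(F)(F)F)c1>>[CH2:4]=[O:6].C[NH:8][CH2:2]c1cccc(OC(F)(F)F)c1` is the trifluoromethoxy member. The pair shown is made of two reactions of a single class: from left to right as drawn, an uncatalysed transfer of two hydrogens from an alcohol to an imine each time.

Same in both members: the left-hand side pairs the alcohol with an imine, and the right-hand side pairs formaldehyde with a secondary amine. The alcohol is the one-carbon one, with C4 bearing H4 and O6 bearing H6. The imine has its double bond between C2 and N8, with C2 on a benzene ring and a methyl group on N8; that methyl on nitrogen is common to the pair and is not the group that varies.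

For both members, the right-hand side has two bonds that the left-hand side lacks: H4-C2 and H6-N8. Two bonds are gone: H4-C4 and O6-H6. C4-O6 rises to a double bond, and C2-N8 drops to a single bond.

The changed group is the ring substituent: a methyl group in the methyl member, and a trifluoromethoxy group, attached to the ring through its oxygen, in the trifluoromethoxy member. On the left it stands on the imine's ring, on the right on the amine's ring, both times meta to the ring carbon that carries C2. It therefore sits on no atom whose bonds change and next to none: the ring carbon carrying C2 is the neighbour of C2, and a further ring carbon separates that one from the carbon holding the group.

Structures are not part of the comparison: reactants and products are those optimised at B3LYP-D3(BJ)/def2-SVP for both levels; both reaction energies are defined alike: the difference between the separate, relaxed molecules of the two sides, with the left-hand side subtracted; two reaction energies within 1.0 kcal/mol of each other are too close to call; otherwise the more negative one is named as the lower; neither the kind of energy nor the medium changes: each number is an electronic reaction energy in the gas phase. The methyl member has a reaction energy of 4.8 kcal/mol at B3LYP/def2-SVP, the trifluoromethoxy member one of 3.6 kcal/mol, so that the trifluoromethoxy member lies 1.2 kcal/mol lower. The methyl member's reaction energy at B3LYP-D3(BJ)/def2-SVP amounts to 3.3 kcal/mol, the trifluoromethoxy member's to 2.7 kcal/mol, 0.6 kcal/mol from each other: no lower member is named. Run the trifluoromethoxy member's reaction forwards and the methyl member's backwards, on paper: the energy of that exchange is the trifluoromethoxy member's reaction energy less the methyl member's. The shifts from B3LYP/def2-SVP to B3LYP-D3(BJ)/def2-SVP are -1.5 kcal/mol (the methyl member) and -0.9 kcal/mol (the trifluoromethoxy member); the difference was -1.2 kcal/mol and becomes -0.6 kcal/mol: a change of 0.6 kcal/mol. For this class the count runs over 166 pairs, which draw on 154 reactions: a pair's difference changes by a median of 0.2 kcal/mol, against 0.5 kcal/mol for a reaction energy alone, both as sizes; in eight pairs out of ten the change is 0.6 kcal/mol or less; ranking is possible at B3LYP/def2-SVP for 115 pairs: at B3LYP-D3(BJ)/def2-SVP the ranking comes out the same in 107, opposite in none, too close to call in 8; this pair is part of that count. If the pair is a new one of this class, estimate the difference at B3LYP-D3(BJ)/def2-SVP by the one at B3LYP/def2-SVP; eight times out of ten the two lie within 0.6 kcal/mol; the lower member stays the lower in 107 of 115 pairs that can be ranked; for a single reaction energy the median shift is 0.5 kcal/mol, two times the difference's 0.2 kcal/mol or more; what is measured is the change of level, not the error of either level. Held against that rule, this pair's difference changes by 0.6 kcal/mol, within the rule's 0.6 kcal/mol; at B3LYP/def2-SVP the lower reaction energy belongs to the trifluoromethoxy member; at B3LYP-D3(BJ)/def2-SVP the call is too close.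

How often such an estimate holds was counted on some computed cases of the class; for further cases it may hold less often.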